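On seeing `C[C:7]1(C)[O:4]O[C@H:1]1[OH:2]` set beside `C[C:7](C)([OH:2])[CH:1]1O[O:4]1`, the forecaster pictured two oxygens swapping places across one carbon-carbon bond. As drawn, the starting material is a four-membered ring holding two oxygens, with two methyl groups on C7 and a hydroxyl group on C1. The product is a three-membered ring holding two oxygens, and the hydroxyl group now stands on C7. To get from one drawing to the other, C7-O2 forms and C1-O4 forms, while C7-O4 breaks and C1-O2 breaks.

The forecaster reasoned that both oxygens would have to bridge the carbon-carbon bond at once. It reasoned that the orbital overlap for such a four-centre exchange should be poor, so the climb was expected to exceed that of a simple polar step. The forecaster thought that the two methyl groups on C7 would give some help, since a tertiary carbon should tolerate positive character while O4 departs. It thought that the lone pairs of O2 could feed into that carbon on approach. The forecaster argued that neither help would remove the cost of the exchange. It reasoned that the product should offer no thermodynamic pull, and the barrier was guessed on those grounds. For the geometry, the forecaster assumed that the two oxygens would move in concert in a roughly thermoneutral step, so both new bonds should be long and alike. The forecaster expected C7-O2 to be the slightly longer of the two, since the tertiary carbon would be approached later. With bonds pictured as partly made and partly broken, the forecaster concluded that the saddle point would be central.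

Now to the optimised saddle point, where the reacting atoms form a ring of four and the structure has a single imaginary frequency of 652i cm-1. The new bond to the tertiary carbon comes out as C7-O2 at 1.91 Å at the transition state. For this distance, the forecast of 1.95 Å for C7-O2 came out 0.04 Å too long, which counts as a hit. The other new bond appears as C1-O4 at 1.91 Å. The forecast of 1.88 Å for C1-O4 came out 0.03 Å too short, which counts as a hit. The two old bonds complete the geometry: C7-O4 at the transition state, 2.44 Å, is longer than C1-O2, 1.64 Å.

How far has each bond come? A word on definitions: charges are IAO charges and bond orders are Wiberg bond orders in the IAO basis, at B3LYP-D3(BJ)/def2-SVP. Of the breaking pair, C7-O4 has made 86% of its change in bond order at the transition state, and C1-O2 has made 44% of its change in bond order. Of the forming pair, C7-O2 has made 42% of its change in bond order, and C1-O4 has made 23% of its change in bond order. By this measure, the guess that the tertiary carbon would be approached later does not hold. Across the set, on average the four forming and breaking bonds stand at 49% of their change in bond order. On the place of the saddle point along the path, the blind forecast that the transition state would be central holds: the saddle point is central.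

That leaves the energies, and the convention comes in here: barriers are counted from the minimum at the reactant end of the path; unless something else is named they are given in electronic energy, in the gas phase, at ωB97M-V/def2-TZVP//B3LYP-D3(BJ)/def2-SVP. The two ends of the path are linked by a reaction energy in electronic energy between the minima at the two ends of the path at ωB97M-V/def2-TZVP//B3LYP-D3(BJ)/def2-SVP in the gas phase that comes to 3.5 kcal/mol. The height of the climb was checked with three functionals: keeping the structures of the saddle point and of the minima on both sides as B3LYP-D3(BJ)/def2-SVP gave them, the barrier in electronic energy above the minimum at the reactant end of the path in the gas phase is 72.0 kcal/mol at B3LYP-D3(BJ)/def2-SVP, 75.6 kcal/mol at M06-2X/def2-TZVP and 72.7 kcal/mol at ωB97M-V/def2-TZVP. Set against the last of these values, the blind forecast of 45.0 kcal/mol for the barrier in electronic energy above the minimum at the reactant end of the path at ωB97M-V/def2-TZVP//B3LYP-D3(BJ)/def2-SVP in the gas phase came out 27.7 kcal/mol too low.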